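Notes to self on this step: `COC(=O)[C@@:3]12[C@](C)(CO)C[C@@H:5]([CH:8]=[CH:9]1)[O:7][C:1]2=O>>COC(=O)[C:3]1=[CH:9][CH:8]=[CH:5]C[C@@]1(C)CO.O=[C:1]=[O:7]`

The forecaster thought straight away that the bridge of the cage would leave as carbon dioxide and that a cyclohexadiene would stay behind. As drawn, from left to right, this step is a retro-Diels-Alder loss of carbon dioxide from the bicyclic adduct of a 2-pyrone and an alkene.

Reading the drawing comes next. The carbon ring as drawn has six members. C3 and C5 sit across it, bridged by C1 and O7. C3 carries the ester group and is bonded to C1, the carbonyl carbon of the bridge, while C5 is bonded to O7. C8 and C9 share the ring's double bond. Two bonds break, C3-C1 and C5-O7. C9-C8 drops to a single bond, C3-C9 and C8-C5 rise to double bonds, and O7-C1 rises to a double bond in the carbon dioxide.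

The forecaster argued that electron deficiency or radical character developing at C3 would spread into the ester carbonyl and the adjacent alkene as C3-C1 stretched (partly a mistake, since the ester is a π acceptor and spreads radical character but not electron deficiency). That bond was expected to be the longer and more advanced of the two at the transition state. C5-O7 was expected to be the stronger bond per unit of stretch, and it should trail as a moderately extended bond. The forecaster judged that the bridgehead ester and the cage itself would assist the bond breaking, and it guessed a free energy barrier from that. The forecaster concluded that the transition state would be central because bond breaking should be advanced and the diene unfinished there.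

Now the geometry, starting with the two bonds that go. The computed path opens with C3-C1 at 1.56 Å at the reactant end of the path and C5-O7 at 1.45 Å. The optimised saddle point then has C3-C1 at 1.90 Å at the transition state. The forecast of 2.25 Å for C3-C1 came out 0.35 Å too long. Its partner in the same structure stands at C5-O7 at 2.07 Å. The forecast of 1.95 Å for C5-O7 came out 0.12 Å too short, which counts as a hit. The shape of this structure is s-trans: the non-reacting carbonyl group on C3 has its oxygen on the side of its bond to C3 away from the forming double bond C3-C9.

Energies next. Barriers are counted from the reactant at its lowest located minimum; unless something else is named they are given in free energy (harmonic, 1 M), in the gas phase, at ωB97M-V/def2-TZVP//B3LYP-D3(BJ)/def2-SVP. Take the overall step, which comes in at a -19.4 kcal/mol reaction energy in free energy (harmonic, 1 M) between the separate, relaxed molecules of the two sides at ωB97M-V/def2-TZVP//B3LYP-D3(BJ)/def2-SVP in the gas phase. And how high is the climb to the saddle point? On the geometries optimised at B3LYP-D3(BJ)/def2-SVP, the saddle point's and those of the minima on both sides, the barrier in free energy (harmonic, 1 M) above the reactant at its lowest located minimum in the gas phase comes to 25.6 kcal/mol at B3LYP-D3(BJ)/def2-SVP, 25.0 kcal/mol at B3LYP/6-31G(d), 23.3 kcal/mol at B3LYP-D3(BJ)/def2-TZVP, 30.4 kcal/mol at ωB97X-D/6-311+G(d,p) and 32.0 kcal/mol at ωB97M-V/def2-TZVP. The blind forecast of 28.0 kcal/mol for the barrier in free energy (harmonic, 1 M) above the reactant at its lowest located minimum at ωB97M-V/def2-TZVP//B3LYP-D3(BJ)/def2-SVP in the gas phase came out 4.0 kcal/mol too low.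

Back to the bonds, this time for how far each has travelled. The charges are IAO charges and the bond orders are of Wiberg's kind, in the IAO basis, at B3LYP-D3(BJ)/def2-SVP. The two breaking bonds appear as C3-C1 with a bond order of 0.51 at the transition state and C5-O7 with a bond order of 0.31. Inside the ring the calculation has C3-C9 with a bond order of 1.23, C8-C5 with a bond order of 1.36 and C9-C8 with a bond order of 1.51. The departing bridge has O7-C1 with a bond order of 1.53.

Charges on the bridge atoms are worth a note for later. The computed values pair O7 with a charge of -0.33 e at the reactant end of the path with O7 with a charge of -0.40 e at the transition state. For the carbonyl carbon of the bridge they pair C1 with a charge of 0.52 e at the reactant end of the path with C1 with a charge of 0.54 e at the transition state.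

So where does the saddle point sit along the path? C3-C1 has covered 43% of the way to its product bond order, and C5-O7 has covered 65% of the way to its product bond order. C5-O7 is further along than C3-C1 at the transition state. The blind forecast that C3-C1 would be the longer and more advanced of the two does not hold. The two breaking bonds have made 54% of their change in bond order on average at the transition state, and the same structure has a synchronicity of 0.80 at the transition state. The path has a single stage. The blind forecast that the transition state would be central holds: the saddle point is central.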